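`NC(=O)[C@@H:3]([CH3:5])[O:2][CH:4]=[O:9]>>NC(=O)[CH:3]=[CH2:5].[O:2]=[CH:4][OH:9]`

`Fc1ccccc1[C@@H:3]([CH3:5])[O:2][CH:4]=[O:9]>>Fc1ccccc1[CH:3]=[CH2:5].[O:2]=[CH:4][OH:9]`

As drawn, from left to right, either reaction is an ester pyrolysis (syn elimination of an acid from a carboxylic or carbonic ester).

The single change between the two structures lies on C3: the carbamoyl member carries a carbamoyl group there, bonded through its carbonyl carbon, and the 2-fluorophenyl member carries a 2-fluorophenyl group, bonded through a ring carbon with the fluorine on the neighbouring ring carbon. The changed group therefore sits directly on a reacting atom, and none of its own atoms is labelled as reacting. Each reactant is a formate ester. C3 bears one hydrogen, the methyl carbon C5, the changed group and the ester oxygen O2; O2 is bonded to the formyl carbon C4, which carries the carbonyl oxygen O9. The same bonds change in both reactions. The H5-O9 bond forms, the H5-C5 bond breaks, and the C3-O2 bond breaks. C5-C3 rises to a double bond, O2-C4 rises to a double bond, and C4-O9 drops to a single bond. Both reactions give formic acid, with O2 as its carbonyl oxygen and the former H5 on O9. The other product is the alkene `[CH2:5]=[CH:3]C(N)=O` from the carbamoyl member and the alkene `[CH2:5]=[CH:3]c1ccccc1F` from the 2-fluorophenyl member, each with the changed group on C3.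

The zero of both barriers is the reactant at its lowest located minimum; gaps of 1.0 kcal/mol or less are left uncalled; each structure is optimised at B3LYP-D3(BJ)/def2-SVP, and the harmonic frequencies are computed on it at the same level; the level B3LYP-D3(BJ)/def2-SVP and the gas phase hold for every barrier here; the free energies are for 298.15 K, each molecule taken as an ideal gas at 1 atm.

The carbamoyl member comes to a barrier of 48.2 kcal/mol in electronic energy, the 2-fluorophenyl member to one of 43.5 kcal/mol, a gap of 4.7 kcal/mol with the 2-fluorophenyl member as the lower.

In free energy one finds a barrier of 42.7 kcal/mol for the carbamoyl member and of 38.5 kcal/mol for the 2-fluorophenyl member: the two lie 4.2 kcal/mol apart, and the 2-fluorophenyl member has the lower barrier.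

Going from electronic energy to free energy, the barrier of the carbamoyl member moves by -5.5 kcal/mol, that of the 2-fluorophenyl member by -5.0 kcal/mol; the 2-fluorophenyl member's barrier less the carbamoyl member's makes a gap of -4.7 kcal/mol before the change and of -4.2 kcal/mol after, a move of 0.5 kcal/mol.

With 157 pairs of 169 reactions of this class counted, a barrier's move has a median size of 4.9 kcal/mol, a gap's move one of 0.4 kcal/mol, and eight of ten gaps move by no more than 1.1 kcal/mol; counted over the 105 pairs whose gap is called in electronic energy: the same order in free energy in 98, the other order in none, too close to call in 7; this pair is among those counted.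

With a further pair of the class in view, take the gap in electronic energy as the estimate of the gap in free energy, usually to within 1.1 kcal/mol; the barriers themselves move at least twice as far: 4.9 kcal/mol in the median against 0.4 kcal/mol; how true the harmonic treatment is lies outside these numbers.

This pair's own move of the gap, 0.5 kcal/mol, lies within the 1.1 kcal/mol of eight in ten; the 2-fluorophenyl member has the lower barrier in electronic energy and in free energy alike: the order holds.

How often such an estimate holds was counted on some computed cases of the class; for further cases it may hold less often.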